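Put yourself in the seat of somebody who has only the two drawings. The forecaster thought at once of an alkyl group walking from nitrogen to carbon. Look at the starting structure, `[H]/[O+]=C(/[C-:5]=[O+]\[H])[N:6]([NH-:4])[CH2:9]C`. The ethyl group hangs on N6 through its methylene carbon C9. N6 also carries the anionic nitrogen N4, and it is joined to a carbon that bears a protonated oxygen. That carbon in turn is joined to C5, drawn with a negative formal charge. Now look at the product, `[H]/[N:4]=[N:6]/C(O)=[C:5](/O)[CH2:9]C`. The ethyl group sits on C5, the bond from C5 to the other oxygen-bearing carbon has gone from single to double, N6 and N4 are drawn with a double bond between them, and both oxygens are plain hydroxyl groups. So C9-N6 breaks and C9-C5 forms, and one carbon atom lies between the place that C9 leaves and the place where it arrives.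

How did the forecaster picture the event? It reasoned that C5 would act as a nucleophile toward the migrating carbon. It thought that the anionic nitrogen would push electron density toward its neighbour and so help C9 to leave. To the forecaster the whole thing should look like an internal displacement at a saturated carbon.

What would that cost? The forecaster pictured C9 bridging N6 and C5 across the carbon in between, an arrangement of four centres. It argued that such a shift of a saturated carbon should be electronically unfavourable. It also judged that the charged starting structure should lie high and that the neutral product should be much more stable. Weighing these, the forecaster concluded that the climb would still be costly.

And the geometry at the top? The forecaster expected the breaking bond to be stretched beyond its normal length and the forming bond to be still long. It reasoned that the push from the nitrogen side should leave the bond to nitrogen more broken than the bond to carbon is made. It thought that the four-centre constraint would keep both distances close to one another. As for the position of the saddle point, the forecaster guessed central.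

Now to the calculation, beginning with the geometry. Where does C9 start? The optimised minimum has a C9-N6 distance of 1.48 Å at the reactant end of the path. At the top of the path you find a C9-N6 distance of 2.10 Å at the transition state. On this bond, the forecast of 1.95 Å for C9-N6 is 0.15 Å shorter than the calculated value and counts as a hit. What about the other side of the bridge? There the saddle point shows a C9-C5 distance of 2.40 Å, and the path ends with a C9-C5 distance of 1.49 Å at the product end of the path. The blind forecast of 2.15 Å for C9-C5 at the transition state is 0.25 Å shorter than the calculated value.

Is this really the motion of C9 between its two partners? The saddle point has a single imaginary frequency of 493i cm-1. Within that mode, of the stretching of the two forming and breaking bonds in the imaginary mode, C9-N6 makes up 63%.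

Distances tell you where the atoms are; how much bonding is left is a separate question. A word on terms: by bond order is meant the Wiberg bond order in the IAO basis, by charge the IAO charge, at B3LYP-D3(BJ)/def2-SVP. The computed structure at the top has C9-N6 with a bond order of 0.37 at the transition state and C9-C5 with a bond order of 0.34. The nitrogen pair takes part as well, with N6-N4 with a bond order of 1.56. Turned into progress, C9-N6 has made 61% of its change in bond order, while C9-C5 has made 31% of its change in bond order. Then on average the two forming and breaking bonds stand at 46% of their change in bond order. Regarding the place of the saddle point on the path, the blind forecast that the transition state would be central holds: the saddle point is central.

That leaves the energies, and you need the convention for them: unless something else is named, an energy here is an electronic energy at ωB97M-V/def2-TZVP on geometries from B3LYP-D3(BJ)/def2-SVP in the gas phase, and a barrier is counted from the minimum at the reactant end of the path. How do the two ends compare? The calculation finds a reaction energy of -57.2 kcal/mol in electronic energy between the minima at the two ends of the path at ωB97M-V/def2-TZVP//B3LYP-D3(BJ)/def2-SVP in the gas phase. How high is the climb out of the starting minimum? It comes out as a barrier in electronic energy above the minimum at the reactant end of the path at ωB97M-V/def2-TZVP//B3LYP-D3(BJ)/def2-SVP in the gas phase that comes to 47.6 kcal/mol. For this height, the blind forecast of 34.0 kcal/mol for the barrier in electronic energy above the minimum at the reactant end of the path at ωB97M-V/def2-TZVP//B3LYP-D3(BJ)/def2-SVP in the gas phase lies 13.6 kcal/mol under the calculated value.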